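The isopropyl case is drawn as `[CH2:3]=[N+:5]=[N-:2].CC(C)[C:1]#[C:9]C>>CC(C)[C:1]1=[C:9](C)[CH2:3][N:5]=[N:2]1`, and the difluoromethyl case as `[CH2:3]=[N+:5]=[N-:2].C[C:9]#[C:1]C(F)F>>C[C:9]1=[C:1](C(F)F)[N:2]=[N:5][CH2:3]1`. Diazomethane, `[CH2:3]=[N+:5]=[N-:2]`, is the same partner in both. Each alkyne carries a methyl group on C9, and the group that varies sits on C1. Both of these alkyne carbons gain a bond: C3-C9 forms at the methyl-bearing carbon, and N2-C1 forms at the carbon with the varied group. The change between the two reactions therefore stands directly on a reacting atom, and no other position differs. As drawn, C3-N5 drops to a single bond, and C9-C1 is triple in the alkyne and double in the five-membered ring of the product.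

The forecaster reasoned that diazomethane would act as a nucleophilic dipole. The forecaster argued that the difluoromethyl group would withdraw electrons and lower the empty orbital of the alkyne, and that this would narrow the gap to the filled orbital of the dipole. The isopropyl group was expected to do the opposite, raising that orbital and widening the gap. The branched group should also stand in the way as N2 approaches C1. The forecaster concluded that the difluoromethyl member would have the lower barrier, and it guessed a definite size for the gap.

The setting, unless another is named: electronic energy, ωB97M-V/def2-TZVP//B3LYP-D3(BJ)/def2-SVP, the gas phase, with a barrier measured from the complex of the two partners. On the ordering of the two barriers, the blind forecast that the difluoromethyl member would have the lower barrier holds: the barrier in electronic energy above the complex of the two partners at ωB97M-V/def2-TZVP//B3LYP-D3(BJ)/def2-SVP in the gas phase for the difluoromethyl member, 19.0 kcal/mol, is lower than that for the isopropyl member, 23.0 kcal/mol. The blind forecast of 4.0 kcal/mol for the gap by which the difluoromethyl member would lie below the other, both barriers taken in electronic energy above the complex of the two partners at ωB97M-V/def2-TZVP//B3LYP-D3(BJ)/def2-SVP in the gas phase, came out exactly right, which counts as a hit. Stated as a difference between the members, the barrier in electronic energy above the complex of the two partners at ωB97M-V/def2-TZVP//B3LYP-D3(BJ)/def2-SVP in the gas phase of the isopropyl member lies 4.0 kcal/mol above that of the difluoromethyl member.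

That leaves the saddle point of each member, taken bond by bond. The bond orders are of Wiberg's kind, in the IAO basis, at B3LYP-D3(BJ)/def2-SVP. The bond to ask about is N2-C1, the new bond at the carbon carrying the varied group, and then C3-C9, the new bond at the methyl-bearing carbon. For these two bonds, the two members are about the same in the C3-C9 distance, the N2-C1 distance and the mean share of their change in bond order that the two forming bonds have made, all at the transition state. As for the place on the path, the transition state is early in both members. How evenly the two bonds change is a separate question: the synchronicity at the transition state of the difluoromethyl member, 0.81, is smaller than that at the transition state of the isopropyl member, 0.87.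

The step ends in the five-membered ring in both members, and the reaction energy in electronic energy between the minima at the two ends of the path at ωB97M-V/def2-TZVP//B3LYP-D3(BJ)/def2-SVP in the gas phase for the difluoromethyl member, -54.7 kcal/mol, is lower than that for the isopropyl member, -50.7 kcal/mol. A second pair of barriers stands beside the first. The isopropyl member has a barrier of 21.0 kcal/mol in electronic energy above the complex of the two partners at B3LYP-D3(BJ)/def2-SVP in the gas phase for the isopropyl member. The difluoromethyl member has a barrier of 17.8 kcal/mol in electronic energy above the complex of the two partners at B3LYP-D3(BJ)/def2-SVP in the gas phase for the difluoromethyl member.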